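The problem as set: `C[CH:5](C)[CH:9](O)[CH2:7][CH:4]([NH2:6])[NH2:10]>>[NH2+:6]=[C-:4][NH2:10].O[CH:9]=[CH2:7].C[CH2:5]C`. How high is the barrier, and how long are the four forming and breaking bonds at the transition state? For the convention, energies are given in electronic energy at B3LYP-D3/TZVP in the gas phase, unless something else is named, and a barrier is counted from the reactant as the data set optimised it on its own. The RGD1 data set gives the energies, at B3LYP-D3/TZVP; ours, on the set's geometries, are the bond orders and charges, at B3LYP-D3(BJ)/def2-SVP; the set assigned the saddle point to this reaction with a trained classifier, and it reports no path followed from it at a DFT level.

What has to be known at the beginning is which bonds change, and the drawn structures answer that. In the reactant `C[CH:5](C)[CH:9](O)[CH2:7][CH:4]([NH2:6])[NH2:10]`, C4 carries H4, the two amino nitrogens N6 and N10, and the methylene carbon C7. C7 is bonded to C9, which bears the hydroxyl group, and C9 is bonded to C5 of the isopropyl group. The products are three molecules: `[NH2:10][C-:4]=[NH2+:6]`, `[CH2:7]=[CH:9]O` and `C[CH2:5]C`. So C4-C7 breaks, C9-C5 breaks, C4-H4 breaks, C5-H4 forms, and C9-C7 and C4-N6 each rise to a double bond. The reacting atoms C4, C7, C9, C5 and H4 make a ring of five atoms at the transition state.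

What could a solver say about the barrier with the structures alone? The forecaster reasoned that two strong carbon-carbon bonds have to be given up in one transition state. It reasoned that the two amino groups would absorb only part of the electron deficiency uncovered at C4. The forecaster thought that a five-membered ring is tight for a hydrogen transfer, and it judged the isopropyl carbon a poor acceptor for H4. The forecaster expected the barrier to stand above that of ordinary hydrogen transfers.

For this case the calculation gives a 98.4 kcal/mol barrier in electronic energy at B3LYP-D3/TZVP in the gas phase (above the reactant as the data set optimised it on its own). On the barrier: the blind forecast of 78.0 kcal/mol for the barrier in electronic energy at B3LYP-D3/TZVP in the gas phase (above the reactant as the data set optimised it on its own) came out 20.4 kcal/mol too low. What does the product side cost? The calculation gives a reaction energy in electronic energy at B3LYP-D3/TZVP in the gas phase (between the molecules of the two sides, each as the data set optimised it on its own) that comes to 52.7 kcal/mol. For the way back it gives a reverse barrier in electronic energy at B3LYP-D3/TZVP in the gas phase (above the separate products, each as the data set optimised it on its own) that comes to 45.8 kcal/mol.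

Next, what does the ring look like at the saddle point? The forecaster expected the carbon-carbon breaking to be late, with C4-C7 clearly stretched. It pictured H4 roughly in the middle between C4 and C5, and it expected the new bond to C5 to be extended.

The calculation places C4-C7 at 2.32 Å at the transition state and C9-C5 at 2.50 Å. On the bond between C4 and C7: the forecast of 2.10 Å for C4-C7 came out 0.22 Å too short. For the hydrogen, C4-H4 at the transition state, 1.13 Å, is shorter than C5-H4, 1.79 Å. On the bond from C5 to H4: the blind forecast of 1.45 Å for C5-H4 at the transition state came out 0.34 Å too short.

Do lengths alone say how far each bond has changed? A second measure is needed, and here charges are IAO charges and bond orders are Wiberg bond orders in the IAO basis, at B3LYP-D3(BJ)/def2-SVP on the data set's geometries. On the carbon-carbon bonds: C4-C7 stands at 71% of its change in bond order at the transition state, and C9-C5 stands at 67% of its change in bond order. On the bonds to hydrogen: C4-H4 stands at 17% of its change in bond order, and C5-H4 stands at 16% of its change in bond order. Comparing across the two kinds, C4-C7 is further along than C4-H4 at the transition state, and C9-C5 is further along than C5-H4 at the transition state. What of the carbon that keeps the two nitrogens? The calculation gives a bond order of 1.28 for C4-N6 at the transition state and a bond order of 1.29 for C4-N10. The bond that becomes the double bond of `[CH2:7]=[CH:9]O` shows a bond order of 1.51 for C9-C7. As a measure of the spread among the bonds the calculation gives a synchronicity of 0.59 at the transition state.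

In short: a barrier of 98.4 kcal/mol in electronic energy at B3LYP-D3/TZVP in the gas phase (above the reactant as the data set optimised it on its own); C5-H4 at 1.79 Å and C4-H4 at 1.13 Å and C9-C5 at 2.50 Å and C4-C7 at 2.32 Å at the transition state.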